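Begin with the groups next to the metal, and keep the step in view: `CC1(C)C[C:5](=[O:4])CC(C)(C)N1Cl.[FeH2:6]<-1<-2(<-[C-]#[O+])<-[P:3](c3ccccc3)(c3ccccc3)CC[NH:7]2CC[P]1(c1ccccc1)c1ccccc1>>CC1(C)C[CH:5]([O-:4])CC(C)(C)N1Cl.[FeH+:6]<-1<-2(<-[NH:7](CC[P]2(c2ccccc2)c2ccccc2)CC[P:3]1(c1ccccc1)c1ccccc1)<-[C-]#[O+]`. In the starting complex Fe6 holds carbon monoxide and an amine pincer with two diphenylphosphino arms. H6a and H6b are bonded to Fe6 as well, and H7 sits on N7 of the pincer. Ethane bridges join N7 to P3 and to the other phosphorus, and each phosphorus carries phenyl groups. The partner is a piperidone ring, with O4 double-bonded to C5, methyl groups beside the ring nitrogen, and chlorine on that nitrogen. Structures and energies are those of OrbMol v2, a neural network potential.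

What kind of step do you have here? The step is a hydride transfer from iron to a carbonyl carbon, which gives an ion pair. Which atoms move? As the drawing has it, C5-H6a forms while Fe6-H6a breaks. H6b stays on Fe6 in both drawings, and H7 stays on N7. In the end drawing, C5 carries the former H6a and O4 bears a negative charge, while Fe6 bears a positive charge.

The drawing leaves some matters open, and you can put them as questions. Do the partners meet before H6a moves? The two drawn molecules form a single complex at the start. What can you say of the shape at the ends? No bond lengths are given for the start and the end, as too few were checked.

How far has H6a travelled midway? C5-H6a is 1.61 Å at the top of the barrier, and Fe6-H6a is 1.66 Å at the top of the barrier. Where is H7 meanwhile? O4···H7 measures 1.82 Å at the top of the barrier, and N7-H7 is 1.03 Å at the top of the barrier. O4-C5 is 1.26 Å at the top of the barrier. And the metal? Fe6-N7 is 2.07 Å at the top of the barrier, and at the top of the barrier Fe6-P3 measures 2.19 Å. At the top of the barrier Fe6-H6b comes to 1.53 Å.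

What stands at the end? The step ends at an ion pair, in which O4 is held by H7 on N7. Does H6a lose all contact with the iron? At the end H6a still bridges to Fe6, though the drawing shows no bond.

Now turn to the energies. OrbMol v2 imitates ωB97M-V/def2-TZVPD, and a small network taught at that level on like steps corrected its electronic energies. All three points were computed with paired spins, as a singlet. Counting starts at the starting minimum, with gas-phase electronic energy. What does the step cost? You must cross a barrier that comes to 8.5 kcal/mol. The start is one located arrangement of the partners, in one conformer, which need not be the lowest. The step ends 5.9 kcal/mol above its start. One barrier of the step, forward or back, lies near the error of the method. Electronic energies hold no zero-point energy, and a hydrogen moves in this step.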